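Take nothing on trust, and begin with what the drawing itself shows. The step as drawn is `[CH:2]#[N+:8][NH-:6].COC(OC)[C:1](C)=[CH2:3]>>COC(OC)[C@:1]1(C)[NH:6][N:8]=[CH:2][CH2:3]1`. As drawn, from left to right, this step is a 1,3-dipolar cycloaddition of a nitrile imine to an alkene.

In `[CH:2]#[N+:8][NH-:6]`, three heavy atoms stand in a row: C2 carries one hydrogen and nothing else, N8 in the middle bears the formal positive charge and no hydrogen, and N6 carries one hydrogen and the formal negative charge. In `COC(OC)[C:1](C)=[CH2:3]`, C1 carries a methyl group and a dimethoxymethyl group, and C3 is a bare methylene end joined to C1 by the double bond. Every atom of both partners stands in the product. The product as drawn holds a five-membered ring. Its atoms, taken round the ring, are C1, N6, N8, C2 and C3. C1 keeps its methyl group and its dimethoxymethyl group, now as a ring atom bearing both. N6 and C2 each keep their hydrogen.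

Two bonds form, C2-C3 and N6-C1. C3-C1 drops to a single bond. C2-N8, drawn triple on the left, is drawn double on the right. That much the drawing grants; everything else has to be asked.

Any number needs its terms stated. What follows is electronic energy at B3LYP-D3(BJ)/def2-SVP in the gas phase, with each barrier counted from the complex of the two partners, wherever nothing else is named. For the bonds, the charges are IAO charges and the bond orders are of Wiberg's kind, in the IAO basis.

Take the pairs C2 with C3 and N6 with C1. How far apart are they close to the start of the stretch? 3% of the way along the stretch of the path in which the bonds change, the electronic energy at B3LYP-D3(BJ)/def2-SVP in the gas phase lies 6.7 kcal/mol above the complex of the two partners; C2-C3 measures 2.64 Å (bond order 0.06), N6-C1 measures 2.73 Å (0.05).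

What does the climb to the transition state cost? The calculation finds a barrier that comes to 10.6 kcal/mol above the complex of the two partners, in electronic energy at B3LYP-D3(BJ)/def2-SVP in the gas phase. Beside it stands a barrier that comes to 12.0 kcal/mol above the complex of the two partners, in electronic energy at ωB97M-V/def2-TZVP//B3LYP-D3(BJ)/def2-SVP in the gas phase.

Where on the path does that transition state lie? The transition state comes at 30% of the stretch of the path in which the bonds change. And how far have the bond changes come there? Judged by how far the bond changes have come at the transition state, 23% on average (under 40% early, over 60% late), the transition state is early; the per cent of the stretch says where it lies on the way, which is another measure. Along the path the bonds change in one stage.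

What remains of the gaps at C2-C3 and N6-C1 towards the close of the stretch? 97% of the way along the stretch of the path in which the bonds change, the electronic energy at B3LYP-D3(BJ)/def2-SVP in the gas phase lies 41.8 kcal/mol below the complex of the two partners; C2-C3 measures 1.53 Å (bond order 0.99), N6-C1 measures 1.74 Å (0.85). Even so, at 97% of that stretch the path is not yet at its end: the energy there lies 13.8 kcal/mol above the minimum at the product end of the path. The step carries a reaction energy of -55.6 kcal/mol between the minima at the two ends of the path, in electronic energy at B3LYP-D3(BJ)/def2-SVP in the gas phase.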